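`COC(OC)[C:3](/[CH:4]=[N:7]/C)=[N+:2]=[N-:1]`

Which groups sit on or next to the reacting atoms? C3 carries a dimethoxymethyl group: one carbon with a hydrogen and two methoxy groups. C4, its neighbour, carries a hydrogen. N7 carries a methyl group. N1 and N2 carry no group at all. They are the two nitrogen atoms of a diazo group, with a formal positive charge on N2 and a formal negative charge on N1.

How are these atoms joined to one another? The reaction as drawn is `COC(OC)[C:3](/[CH:4]=[N:7]/C)=[N+:2]=[N-:1]>>COC(OC)[c:3]1[cH:4][n:7](C)[n:1][n:2]1`. On the left, C3 is doubly bonded to N2, and N2 is doubly bonded to N1. C3 is singly bonded to C4, and C4 is doubly bonded to N7. The five atoms thus make an open chain that runs N1, N2, C3, C4, N7, with a nitrogen atom at each end.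

What can join the two ends? N7-N1 forms, and it is the one new bond that the drawing calls for. The product `COC(OC)c1cn(C)nn1` has a five-membered ring of three nitrogen atoms and two carbon atoms. Its formula is that of the starting material, so no atom leaves and the product is an isomer.

What has to happen to the other bonds of the chain? Written with alternating bonds, the ring has a double bond between the two carbon atoms, so C4-C3 rises to a double bond. In the same step N7-C4 drops to a single bond, and so does C3-N2. The formal charges of the diazo group are gone from the product as drawn. The dimethoxymethyl group stays on C3, the methyl group stays on N7, and the hydrogen stays on C4.

How high is the saddle point between these two structures, and how far does that height depend on the surroundings of the molecule?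

Each number in a solvent rests on single points at the gas-phase geometries, in electronic energy at B3LYP-D3(BJ)/def2-SVP, and is set against the gas phase; the barrier is counted from the minimum at the reactant end of the path; up to 0.5 kcal/mol counts as about the same.

The ring closure has a barrier of 7.0 kcal/mol in the gas phase.

In the conductor-like model acetonitrile raises the barrier by 0.4 kcal/mol and toluene raises it by 0.3 kcal/mol: both count as about the same as in the gas phase.

In SMD acetonitrile lowers the barrier by 0.1 kcal/mol and toluene lowers it by 0.3 kcal/mol: both count as about the same as in the gas phase.

The two continuum models part most for toluene: SMD gives a barrier 0.6 kcal/mol lower than the conductor-like model.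

The charges are IAO charges.

The labelled atoms are the five atoms of the chain as drawn, N1, N2, C3, C4 and N7, and the bonds that change at them are N7-N1, which forms, C4-C3, which gains double-bond character, N7-C4 and C3-N2, which drop to single bonds, and N2-N1, which passes from the diazo group into the ring.

The labelled atoms bear 0.23 e less charge, whatever its sign, at the transition state than at the reactant end of the path.

Take 100 steps computed alike whose labelled atoms bear over 0.10 e less charge, signs aside, at the transition state: acetonitrile in the conductor-like model lowers the barrier in 31 of them, leaves it about the same in 35 and raises it in 34; this step is among the 35 with about the same barrier; in SMD acetonitrile leaves this step's barrier about the same.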